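`c1cncc(-[n:9]2[n:1][cH:8][n:4][n:6]2)c1>>c1cncc([N-:9][N+:1]#[CH:8])c1.[N:4]#[N:6]`

`Clc1ccccc1-[n:9]1[n:1][cH:8][n:4][n:6]1>>Clc1ccccc1[N-:9][N+:1]#[CH:8].[N:4]#[N:6]`

One class holds both reactions shown: taken from left to right as drawn, either one is a loss of dinitrogen from a 2-substituted tetrazole to a nitrile imine.

Both members start from the same five-membered ring: four nitrogens, N1, N4, N6 and N9, and one carbon, C8, which bears hydrogen, with an aryl group on N9. On the left-hand side of each reaction stands this one molecule. On the right-hand side stand two: dinitrogen, made of N4 and N6, and an open chain in which N9 bears the aryl group and a formal negative charge, N1 a formal positive charge, and C8 the hydrogen at the chain's end. The ring bonds C8-N4 and N9-N6 are gone on the right-hand side. New there are two triple bonds, C8-N1 in the chain and N6-N4 in dinitrogen. The one group changed is the aryl group. In the 3-pyridyl member it is a pyridine ring, with its ring nitrogen one carbon away from the carbon attached to N9. In the 2-chlorophenyl member it is a benzene ring, with chlorine on the carbon next to the one attached to N9. On both sides of both reactions this group stands directly on N9, one of the atoms whose bonds change.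

Both reaction energies are defined alike: the difference between the separate, relaxed molecules of the two sides, with the left-hand side subtracted; the reaction energies compared are electronic ones, from the single level B3LYP-D3(BJ)/def2-SVP; reaction energies are ranked with their signs, the more negative being the lower, and not ranked at 1.0 kcal/mol or less apart; in the solvent model no structure is relaxed again: reactants and products stand as optimised in the gas phase.

The 3-pyridyl member has a reaction energy of 20.4 kcal/mol in the gas phase, the 2-chlorophenyl member one of 17.5 kcal/mol: the 2-chlorophenyl member is lower in reaction energy by 2.9 kcal/mol.

Taken in a conductor-like polarizable continuum model of acetonitrile, the reaction energy is 20.7 kcal/mol in the 3-pyridyl member's case and 18.7 kcal/mol in the 2-chlorophenyl member's; the 2-chlorophenyl member's reaction energy is the lower of the two, by 2.0 kcal/mol.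

The difference, the 2-chlorophenyl member's reaction energy less the 3-pyridyl member's, is what a formal exchange would cost or give: the 2-chlorophenyl member's reaction forwards together with the 3-pyridyl member's backwards.

The 3-pyridyl member's reaction energy shifts by +0.3 kcal/mol between the gas phase and the conductor-like model of acetonitrile; the 2-chlorophenyl member's shifts by +1.2 kcal/mol: the difference goes from -2.9 kcal/mol to -2.0 kcal/mol, a change of 0.9 kcal/mol.

The count for this class covers 46 pairs built from 46 reactions: a pair's difference changes by a median of 0.6 kcal/mol, against 2.2 kcal/mol for a reaction energy alone, both as sizes; in eight pairs out of ten the change is 1.6 kcal/mol or less; 29 pairs can be ranked in the gas phase, and in the conductor-like model of acetonitrile the ranking is unchanged in 23, reversed in none and lost, as too close, in 6; this pair was itself counted.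

If the pair is a new one of this class, no correction is applied: the difference in the gas phase is taken over in the conductor-like model of acetonitrile, and eight times out of ten that misses by 1.6 kcal/mol or less; of the 29 ranked pairs the ranking survives in 23; for a single reaction energy the median shift is 2.2 kcal/mol, two times the difference's 0.6 kcal/mol or more; what is measured is the change of medium, not the error of the continuum model.

This pair's own difference changes by 0.9 kcal/mol between the two settings, within the rule's 1.6 kcal/mol; the ranking is the same both times: the 2-chlorophenyl member lies lower in the gas phase and in the conductor-like model of acetonitrile.

How often such an estimate holds was counted on some computed cases of the class; for further cases it may hold less often.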